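What exactly is the barrier of this cycloaddition, when one saddle point seems to come with so many different numbers?

Start with what the drawing gives you: `CC(=O)[N-:5]/[N+:2](C)=[N:3]/C.COC(=O)[CH:4]=[CH2:8]>>COC(=O)[C@H:4]1[N:5](C(C)=O)[N:2](C)[N:3](C)[CH2:8]1`. N5 carries the acetyl group and a formal negative charge, N2 carries a methyl group and a formal positive charge, and N3 carries a methyl group. On the other partner, C4 bears the methyl ester and C8 is a methylene end. N3-C8 forms, N5-C4 forms, and a ring of five atoms closes. N3-N2 drops to a single bond, and C8-C4 drops to a single bond.

The forecaster reasoned that the acetyl group should spread the negative charge on N5 and make the dipole less nucleophilic. It expected the ester to polarize the alkene and leave C8 the more electrophilic carbon. The forecaster judged the joining of N5 to C4 an imperfect electronic match. For the overall energy, the forecaster reasoned that two new sigma bonds in place of two pi bonds should release energy, but that the adjacent nitrogen-nitrogen single bonds and their lone-pair repulsions should pay some of it back.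

To fix the terms, unless something else is named, an energy here is an electronic energy at ωB97M-V/def2-TZVP on geometries from B3LYP-D3(BJ)/def2-SVP in the gas phase, and a barrier is counted from the separated molecules. This step's numbers are for its exo transition state. The calculation finds an 11.3 kcal/mol barrier in electronic energy above the separated molecules at ωB97M-V/def2-TZVP//B3LYP-D3(BJ)/def2-SVP in the gas phase. The blind forecast of 14.0 kcal/mol for the barrier in electronic energy above the separated molecules at ωB97M-V/def2-TZVP//B3LYP-D3(BJ)/def2-SVP in the gas phase came out 2.7 kcal/mol too high. For the full conversion into `COC(=O)[C@@H]1CN(C)N(C)N1C(C)=O`, the optimised structures give a reaction energy in electronic energy between the separate, relaxed molecules of the two sides at ωB97M-V/def2-TZVP//B3LYP-D3(BJ)/def2-SVP in the gas phase that comes to -50.2 kcal/mol. The blind forecast of -28.0 kcal/mol for the reaction energy in electronic energy between the separate, relaxed molecules of the two sides at ωB97M-V/def2-TZVP//B3LYP-D3(BJ)/def2-SVP in the gas phase came out 22.2 kcal/mol too high.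

Now your question proper, taken one kind of energy at a time. The first stop is a 12.9 kcal/mol barrier in electronic energy with zero-point energy above the separated molecules at ωB97M-V/def2-TZVP//B3LYP-D3(BJ)/def2-SVP in the gas phase. The enthalpy of activation is the difference in enthalpy between the saddle point and the separated molecules, with the thermal energy of their motions included. For this saddle point that quantity is a 12.2 kcal/mol barrier in enthalpy above the separated molecules at ωB97M-V/def2-TZVP//B3LYP-D3(BJ)/def2-SVP in the gas phase. Free energy then gives a 26.4 kcal/mol barrier in free energy (harmonic, 1 atm) above the separated molecules at ωB97M-V/def2-TZVP//B3LYP-D3(BJ)/def2-SVP in the gas phase. Another treatment of the low modes gives a 27.0 kcal/mol barrier in free energy (low modes after Grimme, 1 atm) above the separated molecules at ωB97M-V/def2-TZVP//B3LYP-D3(BJ)/def2-SVP in the gas phase. Changing the standard state gives a 24.5 kcal/mol barrier in free energy (harmonic, 1 M) above the separated molecules at ωB97M-V/def2-TZVP//B3LYP-D3(BJ)/def2-SVP in the gas phase, and changing both gives a 25.1 kcal/mol barrier in free energy (low modes after Grimme, 1 M) above the separated molecules at ωB97M-V/def2-TZVP//B3LYP-D3(BJ)/def2-SVP in the gas phase.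

Now keep the geometries as they are and vary the level: the barrier in electronic energy above the separated molecules in the gas phase, always with the saddle point and the minima on both sides as optimised at B3LYP-D3(BJ)/def2-SVP, comes to 3.4 kcal/mol at B3LYP-D3(BJ)/def2-SVP, 9.6 kcal/mol at B3LYP-D3(BJ)/def2-TZVP, 6.8 kcal/mol at M06-2X/6-31G(d), 12.3 kcal/mol at ωB97X-D/def2-TZVP and 11.3 kcal/mol at ωB97M-V/def2-TZVP. Taken one at a time, set against B3LYP-D3(BJ)/def2-SVP, B3LYP-D3(BJ)/def2-TZVP//B3LYP-D3(BJ)/def2-SVP raises the barrier, counted from the separated molecules, by 6.2 kcal/mol, both in electronic energy in the gas phase. Likewise, set against B3LYP-D3(BJ)/def2-SVP, M06-2X/6-31G(d)//B3LYP-D3(BJ)/def2-SVP raises the barrier, counted from the separated molecules, by 3.3 kcal/mol, both in electronic energy in the gas phase. In the same way, set against B3LYP-D3(BJ)/def2-SVP, ωB97X-D/def2-TZVP//B3LYP-D3(BJ)/def2-SVP raises the barrier, counted from the separated molecules, by 8.9 kcal/mol, both in electronic energy in the gas phase.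

The continuum models come last. Going from the gas phase to a conductor-like polarizable continuum model of acetonitrile at B3LYP-D3(BJ)/def2-SVP, in electronic energy, raises the barrier, counted from the separated molecules, by 2.9 kcal/mol, and going from the gas phase to the SMD (solvation model based on density) continuum model of acetonitrile at B3LYP-D3(BJ)/def2-SVP, in electronic energy, raises the barrier, counted from the separated molecules, by 2.2 kcal/mol. Going from the gas phase to a conductor-like polarizable continuum model of toluene at B3LYP-D3(BJ)/def2-SVP, in electronic energy, raises the barrier, counted from the separated molecules, by 1.7 kcal/mol, and going from the gas phase to the SMD (solvation model based on density) continuum model of toluene at B3LYP-D3(BJ)/def2-SVP, in electronic energy, moves the barrier, counted from the separated molecules, by 0.9 kcal/mol, which counts as about the same.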